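The step is drawn as `COC[C@@H:6]1[C:2](=O)[CH:3]=[C:5]1OC>>COC/[CH:6]=[C:5](/OC)[CH:3]=[C:2]=O`. The step drawn here, read from left to right, is an electrocyclic ring opening of a cyclobutenone to a vinylketene.

C2-C6 is the one bond that has to break, and the drawing asks for no new bond between atoms that were unbonded on the left. On the left stands a four-membered carbocycle, a cyclobutenone with a methoxy group on one alkene carbon and a methoxymethyl group on its saturated ring carbon. On the right stands an open chain that ends in a ketene. Breaking C2-C6 opens the ring between the carbonyl carbon C2 and the saturated carbon C6. The other changes in the drawing are changes of bond type along the chain of C2, C3, C5 and C6. C2-C3, a single bond on the left, rises to a double bond, and C2 ends as the central atom of the ketene. C3-C5, the double bond of the ring, drops to a single bond. C5-C6 rises to a double bond, and this new alkene unit carries the methoxy group at C5. C6 starts as a stereocentre bearing the methoxymethyl group and one hydrogen, and it ends as an alkene carbon. Across C5-C6 the product is drawn with the methoxymethyl group on C6 trans to the methoxy group on C5 and cis to C3.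

The two reaction energies told here are taken between the reactant and the product, each at its lowest located minimum, as the product side's energy less the reactant side's; the geometries, the harmonic frequencies and the energies all come from one level, B3LYP-D3(BJ)/def2-SVP in the gas phase; the class is one in which one molecule becomes another; 298.15 K, every species an ideal gas at 1 atm. The correction of this step is -1.6 kcal/mol: its reaction energy is 0.5 kcal/mol in electronic energy and -1.1 kcal/mol in free energy. -1.0 kcal/mol is the entropy term by itself: with the count of molecules unchanged, translation carries over and rotation nearly so; the rest of the correction, -0.6 kcal/mol, is zero-point energy and thermal enthalpy. Class aside, over 14,077 computed steps in which one molecule becomes another, none larger than 26 non-hydrogen atoms, around a median of 0.0 kcal/mol, four in five of the corrections lie from -1.7 kcal/mol to +2.8 kcal/mol; without a class to go by, the estimate is the electronic reaction energy itself, give or take 2.8 kcal/mol. For the 919 steps counted in this class alone the correction has a median of -1.8 kcal/mol and spans -2.7 kcal/mol to -0.9 kcal/mol in four cases of five; this step's own correction lies inside that range. On a further step of the class the estimate of the reaction energy in free energy is its electronic reaction energy less 1.8 kcal/mol, give or take 0.9 kcal/mol, as far as that range reaches from the median; both margins are on the correction between the two kinds of energy, neither on the level's own error. Here the rule by the count of molecules leaves 0.5 kcal/mol as it stands, and the calculation gives -1.1 kcal/mol: a gap of 1.6 kcal/mol, inside that rule's margin of 2.8 kcal/mol. The class's rule yields 0.5 kcal/mol less 1.8 kcal/mol, that is -1.3 kcal/mol, and leaves 0.2 kcal/mol to the computed -1.1 kcal/mol: inside the class's margin of 0.9 kcal/mol; of the two the class's rule lands nearer.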